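Can you walk me along this reaction, from the ketene and the alkyne to the ring?

Gladly. We stand at the reactant end, with every bond as drawn on the left of this reaction: `O=[C:1]=[C:8](F)F.CC[C:7]#[C:4]CC>>CC[C:7]1=[C:4](CC)[C:8](F)(F)[C:1]1=O`. The step drawn here, read from left to right, is a [2+2] cycloaddition of a ketene with an alkyne to a cyclobutenone.

Take the ketene, `O=[C:1]=[C:8](F)F`. C1 carries the oxygen and is double-bonded to C8, and C8 carries the two fluorine atoms. Now take the alkyne, `CC[C:7]#[C:4]CC`. C7 and C4 are joined by the triple bond, and each of them carries an ethyl group.

Then read the right-hand side, `CC[C:7]1=[C:4](CC)[C:8](F)(F)[C:1]1=O`, label by label. C1 is now bonded to C7, and C8 is now bonded to C4. Two bonds form: C1-C7 and C8-C4. C8-C1 drops to a single bond. C7-C4, triple in the alkyne, is double in the drawn product. The oxygen stays on C1, the fluorine atoms stay on C8, and the ethyl groups stay where they were. The drawn product holds a four-membered ring.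

The drawing leaves three things open: where the transition state lies, how high the barrier is, and how the two new bonds share the work. We take each of them as the path reaches it.

For the numbers on this path, the level is B3LYP-D3(BJ)/def2-SVP in the gas phase, the energies are given in electronic energy and a barrier is counted from the complex of the two partners, unless something else is named. For the bonds, charges are IAO charges and bond orders are Wiberg bond orders in the IAO basis.

Where on the path does the transition state lie? The transition state lies at 17% of the stretch of the path in which the bonds change. The bonds to look at are C8-C4 and C1-C7. 17% of the way along the stretch of the path in which the bonds change, the electronic energy at B3LYP-D3(BJ)/def2-SVP in the gas phase lies 4.6 kcal/mol above the complex of the two partners; C8-C4 measures 2.75 Å (bond order 0.07), C1-C7 measures 1.94 Å (0.36).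

How high is the barrier? The calculation finds a 4.6 kcal/mol barrier at B3LYP-D3(BJ)/def2-SVP in the gas phase, in electronic energy, above the complex of the two partners. Right beside it stands a 6.0 kcal/mol barrier at ωB97M-V/def2-TZVP//B3LYP-D3(BJ)/def2-SVP in the gas phase, in electronic energy, above the complex of the two partners.

At the transition state, which of the two new bonds has come further? At the transition state, C1-C7 is further along than C8-C4. And how far have the bond changes come there, taken on average? Judged by how far the bond changes have come at the transition state, 21% on average (under 40% early, over 60% late), the transition state is early; the per cent of the stretch says where it lies on the way, which is another measure.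

Do the two new bonds change together or one after the other? Along the path C8-C4 lags behind C1-C7. Now each new bond by itself: C1-C7 is half changed at 22% of the stretch of the path in which the bonds change, and C8-C4 is half changed at 68% of that stretch. The path runs in one stage.

Turn once more to the atoms C8, C4, C1 and C7, and read their distances near the close of the stretch. 98% of the way along the stretch of the path in which the bonds change, the electronic energy at B3LYP-D3(BJ)/def2-SVP in the gas phase lies 34.8 kcal/mol below the complex of the two partners; C8-C4 measures 1.65 Å (bond order 0.88), C1-C7 measures 1.48 Å (0.99). The path goes on beyond the point at 98% of that stretch: the energy there is still 34.2 kcal/mol above the minimum at the product end of the path. The calculation gives a reaction energy of -69.0 kcal/mol at B3LYP-D3(BJ)/def2-SVP in the gas phase, in electronic energy, between the minima at the two ends of the path.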